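Bonds made and bonds broken, by atom label, come straight off the drawing: `C/[CH:8]=[N+:4](/C)[O-:5].CO[CH:2]=[CH2:3]>>CO[C@H:2]1[C@H:8](C)[N:4](C)[O:5][CH2:3]1`. The step drawn here, read from left to right, is a 1,3-dipolar cycloaddition of a nitrone to an alkene. C8-C2 forms and O5-C3 forms, and no bond breaks outright. C8-N4 drops to a single bond, and C2-C3 drops to a single bond. The nitrone carries a plus charge on N4 and a minus charge on O5; N4 also bears a methyl group, and C8 bears a methyl group and one hydrogen. The alkene bears a methoxy group on C2, and C3 is a methylene end. The product has no formal charges: it is a five-membered ring of C2, C8, N4, O5 and C3, with stereocentres at C2 and C8. The transition state is endo, with the methoxy group as the reference group. Every structure stays as optimised in the gas phase; a solvent model changes the energy alone; each barrier stands above the separated molecules; the barriers told here are electronic energies, all at B3LYP-D3(BJ)/def2-SVP. For this step a barrier of 14.9 kcal/mol in the gas phase stands beside one of 16.7 kcal/mol in a conductor-like polarizable continuum model of toluene; the shift with the change of medium is +1.8 kcal/mol. With 489 steps of this class counted, this change of medium moves the barrier by +1.6 kcal/mol in the median; +0.9 kcal/mol to +2.4 kcal/mol covers eight of ten steps; this step, itself counted, lies within that span. Turning to a further step of this class, its barrier in the gas phase plus 1.6 kcal/mol stands for the one in the conductor-like model of toluene, in most cases within 0.8 kcal/mol (so far does the span reach from its median); the margin takes up the spread of the shift: how near a continuum model comes to a real solvent is another matter. Carried out on this step, the rule gives 14.9 kcal/mol plus 1.6 kcal/mol, that is 16.5 kcal/mol, beside 16.7 kcal/mol computed in the conductor-like model of toluene, so that 0.2 kcal/mol lies between the two, inside the margin; had nothing been added, 1.8 kcal/mol would lie between the two.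

How often such an estimate holds was counted on some computed cases of the class; for further cases it may hold less often.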